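`Brc1ccc([C:3]#[C:7][CH2:2][B:9]2OCCO2)cc1.[CH2:1]=[O:4]`

Three groups stand at the reacting atoms as drawn: a bromophenyl ring on the alkyne carbon C3, a boron ester on the methylene carbon C2, and two hydrogens on the carbonyl carbon C1: `Brc1ccc([C:3]#[C:7][CH2:2][B:9]2OCCO2)cc1.[CH2:1]=[O:4]>>Brc1ccc([C:3](=[C:7]=[CH2:2])[CH2:1][O:4][B:9]2OCCO2)cc1`. The step drawn here, read from left to right, is a propargylboration of an aldehyde, in which the far end of the triple bond takes the carbonyl carbon over a ring of six. The left side holds two molecules. One is a propargyl boronic ester, in which the methylene carbon C2 links the alkyne carbon C7 to boron B9, and the boron is closed into a cyclic ester of ethylene glycol through its two oxygens. The other is formaldehyde, with C1 and O4 joined by a double bond. The right side holds one molecule, an allene with the three carbons C3, C7 and C2 in a row and C2 as its methylene end. Two bonds form: C3-C1 joins the alkyne carbon to the carbonyl carbon, and B9-O4 joins boron to the carbonyl oxygen. One bond breaks: C2-B9, which separates the methylene carbon from boron. C7-C2 rises to a double bond. C3-C7 is triple on the left and double on the right. O4-C1 drops to a single bond. On the right, C1 is a methylene group between C3 and O4. Boron B9 is bonded to two oxygens and C2 on the left and to three oxygens on the right, in a borate ester. The two reaction energies told here are taken between the separate, relaxed molecules of the two sides, as the product side's energy less the reactant side's; the level is B3LYP-D3(BJ)/def2-SVP in the gas phase, for geometries and harmonic frequencies too; throughout this class two molecules become one; each species counts as an ideal gas at 1 atm, 298.15 K; what is called the entropy term is minus the temperature times the change of entropy: plus where entropy is lost, minus where it is gained. The correction of this step is +17.2 kcal/mol: its reaction energy is -48.5 kcal/mol in electronic energy and -31.3 kcal/mol in free energy. The entropy term alone comes to +14.2 kcal/mol: the product is one molecule where two moved and turned freely, and that motion is now vibration; beside the entropy term stands +3.0 kcal/mol of zero-point energy and thermal enthalpy. Over all 30,148 computed steps in which two molecules become one, whatever their class, none larger than 28 non-hydrogen atoms, the median correction is +18.1 kcal/mol, four in five from +16.0 kcal/mol to +19.8 kcal/mol; without a class to go by, the rule by the count of molecules gives the estimate: the electronic reaction energy plus 18.1 kcal/mol, with a margin of 2.1 kcal/mol. That margin comes from the classes counted, most of them cycloadditions, and does not hold for every class: many steps that join two molecules add only about 15 kcal/mol. +16.4 kcal/mol is the median correction of 48 counted steps of this one class; four in five of them lie from +14.9 kcal/mol to +17.6 kcal/mol; this step lies inside that range. The class's rule gives a further step's reaction energy in free energy as its electronic reaction energy plus 16.4 kcal/mol, and its margin is 1.5 kcal/mol (how far that range reaches from its median: at least four in five of the counted steps stay within that margin); what the margin covers is the correction's spread, not the error of a reaction energy. For this step the count of molecules alone leads to -30.4 kcal/mol, the calculation to -31.3 kcal/mol: a gap of 0.9 kcal/mol, inside the count's margin of 2.1 kcal/mol. With the class's median instead, -48.5 kcal/mol plus 16.4 kcal/mol makes -32.1 kcal/mol, 0.8 kcal/mol away from the computed -31.3 kcal/mol, inside the class's margin of 1.5 kcal/mol; the nearer estimate is the class's.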